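Notes to self on one step: `c1(ccc2c(CCCC2)c1)-c1n[c:8](c(c(c1)-c1ccc(C(C)C)cc1)C#N)[Cl:4].c1[n-:5]ncc1>>CC(C)c1ccc(-c2c([c:8](nc(-c3cc4CCCCc4cc3)c2)-[n:5]2nccc2)C#N)cc1.[Cl-:4]`.

The forecaster's first thought on seeing the structures was that C8 should be strongly activated. The forecaster reasoned that the ring nitrogen beside C8 could take up negative charge, and that the cyano group on the neighbouring carbon could spread it further.

The change drawn is an attack by an anionic nucleophile at an aromatic carbon that carries a halogen.

The substrate carries Cl4 on C8. The pyrazolide is a five-membered ring holding two adjacent nitrogen atoms. Its formal negative charge is drawn on N5. C8-N5 forms and C8-Cl4 breaks, and Cl4 leaves as chloride.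

The forecaster thought the pyrazolide should be a fairly soft anion and no especially strong nucleophile, while chloride should be a good leaving group. It pictured a transition state that would look somewhat like the addition adduct. It expected the forming C8-N5 bond to be clearly longer there than a finished bond. It expected C8-Cl4 to be stretched at that point beyond its length in the substrate. The forecaster reasoned that nothing would hold the anion back in the gas phase. It assumed that the two partners would be bound to each other before the climb, so the main remaining cost should be the concentration of charge.

The source of both geometries and energies is OrbMol v2 (a neural network potential). Before any energy, the conventions: barriers count from the two partners' complex, in gas-phase free energy (low modes treated after Grimme, 298 K, 1 atm).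

Now the height of the step. Here the calculation arrives at a barrier of 20.6 kcal/mol. The blind guess of 11.0 kcal/mol for the barrier lies 9.6 kcal/mol under the calculated value. Next comes a reaction energy of -12.1 kcal/mol from start to end of the path, with the products still together as one complex. Only one starting conformer and arrangement of the partners was followed.

Two lengths frame the geometry, one from each side of the reaction: a C8-Cl4 distance of 1.75 Å at the start of the path and a C8-N5 distance of 1.42 Å at the path's product end. GFN2-xTB provided both the charges and the Wiberg bond orders. How far have the bonds changed at the transition state? The optimised structure there has C8-N5 with a bond order of 0.34 at the transition state, beside C8-Cl4 with a bond order of 0.93.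

On the forming bond, the geometry gives C8-N5 of length 2.06 Å in the transition structure. The forecast of 1.85 Å for C8-N5 is 0.21 Å shorter than the calculated value. The bond to chlorine comes next, with C8-Cl4 at 1.76 Å in the transition state. The guess of 2.05 Å for C8-Cl4 is 0.29 Å longer than the calculated value. The potential was built to copy ωB97M-V with def2-TZVPD. The energy of the saddle point was lowered by three tenths of a kcal/mol, to agree with DFT on steps of this kind.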